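`N#C/[CH:8]=[CH:7]\[CH:2]=[CH2:9].FC(F)(F)[CH:3]=[O:6]`

Which bonds have to be made and which broken among C9, C3, C8 and O6? You read that off the reaction as drawn: `N#C/[CH:8]=[CH:7]\[CH:2]=[CH2:9].FC(F)(F)[CH:3]=[O:6]>>N#C[C@H:8]1[CH:7]=[CH:2][CH2:9][C@@H:3](C(F)(F)F)[O:6]1`. The step drawn here, read from left to right, is a hetero-Diels-Alder reaction of a diene with a heterodienophile. Who are the partners? On the left stands a chain of four carbons, C9, C2, C7 and C8, with double bonds at C9-C2 and C7-C8. C9 is a methylene end, and C8 carries a cyano group and a hydrogen. Its partner is trifluoroacetaldehyde: C3 carries a trifluoromethyl group and a hydrogen and is double-bonded to O6. On the right stands one molecule, a six-membered ring of five carbons and one oxygen, in the order O6, C3, C9, C2, C7, C8. What is new there? C9-C3 forms, and C8-O6 forms. What is gone? No atom leaves its partner; C9-C2 drops to a single bond, C7-C8 drops to a single bond, and C3-O6 drops to a single bond. C2-C7 rises to a double bond. And the reacting atoms? C9 is a ring methylene bonded to C2 and C3. C3 is a stereocentre, bonded to O6, C9, a hydrogen and the trifluoromethyl group. C8 is a stereocentre too, bonded to O6, C7, a hydrogen and the cyano group. A reaction energy is the difference between the separate, relaxed molecules of the two sides; the two levels differ in how the energy is computed, not in the structures: the geometries are those of B3LYP-D3(BJ)/def2-SVP; the comparison is of electronic energies in the gas phase. This step's reaction energy is -26.1 kcal/mol at B3LYP-D3(BJ)/def2-SVP and -18.8 kcal/mol at B3LYP-D3(BJ)/def2-TZVP, a shift of +7.3 kcal/mol. Over 648 counted steps of this class, shifts run from +4.2 kcal/mol to +7.8 kcal/mol in eight cases of ten, with a median of +6.6 kcal/mol; among those counted, this step lies inside that span. For a further step in this class, the estimate of the reaction energy at B3LYP-D3(BJ)/def2-TZVP is the value at B3LYP-D3(BJ)/def2-SVP plus 6.6 kcal/mol, with a margin of 2.4 kcal/mol (how far that span reaches from its median); that margin is on the change of level alone. For this step the rule yields -26.1 kcal/mol plus 6.6 kcal/mol, that is -19.5 kcal/mol; the calculation at B3LYP-D3(BJ)/def2-TZVP has -18.8 kcal/mol; the two values lie 0.7 kcal/mol apart, inside the margin. This step's reaction energy is better taken from ωB97M-V/def2-TZVP, which on the same geometries gives -28.6 kcal/mol.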